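The bonds that have to break in `N#CC[C@H:3]1[CH2:6][C:1](=O)[CH2:9]1>>N#CC[CH:3]=[CH2:9].O=[C:1]=[CH2:6]` are C6-C3 and C9-C1. The step drawn here, read from left to right, is a [2+2] cycloreversion of a cyclobutanone to a ketene and an alkene. The reactant `N#CC[C@H:3]1[CH2:6][C:1](=O)[CH2:9]1` is a four-membered ring of C1, C6, C3 and C9. C1 is the carbonyl carbon, bonded to the oxygen and to the methylene carbons C6 and C9. These two methylene carbons are both bonded to C3, which bears one hydrogen and a cyanomethyl group. The two bonds to be broken share no atom, so the ring parts into two fragments, C3 with C9 and C1 with C6. C3-C9 rises to a double bond, and C6-C1 rises to a double bond. The alkene `[CH2:9]=[CH:3]CC#N` has C3 bearing its hydrogen and the cyanomethyl group, with C9 as a methylene end; the ketene `[CH2:6]=[C:1]=O` has C1 bearing the oxygen, with C6 as a methylene end. Both barriers are electronic energies in the gas phase, counted from the reactant at its lowest located minimum, on geometries from B3LYP-D3(BJ)/def2-SVP. -3.8 kcal/mol: by so much this step's barrier moves from B3LYP-D3(BJ)/def2-SVP, 53.5 kcal/mol, to B3LYP-D3(BJ)/def2-TZVP, 49.7 kcal/mol. Over 44 steps of the class, computed alike, that change has a median of -3.5 kcal/mol; its middle eight tenths run from -4.3 kcal/mol to -3.1 kcal/mol: this step lies inside that span. Take the barrier at B3LYP-D3(BJ)/def2-SVP of a next step computed alike and add the median of its class; the barrier at B3LYP-D3(BJ)/def2-TZVP should lie within 0.8 kcal/mol of that: it held in eight of ten or more of these steps. This step's own barriers, 53.5 kcal/mol at B3LYP-D3(BJ)/def2-SVP and 49.7 kcal/mol at B3LYP-D3(BJ)/def2-TZVP, differ by 3.8 kcal/mol; adding the median gives 50.0 kcal/mol and leaves 0.3 kcal/mol: within the allowance. This step is one of the 44 steps counted.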